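`CC(=O)N(C)C[CH2:5][C:4](=O)[CH:6]=[N+:1]=[N-:8]`

The carbonyl carbon C4 carries its oxygen and stands between two carbons, the methylene carbon C5 on one side and the diazo carbon C6 on the other, in `CC(=O)N(C)C[CH2:5][C:4](=O)[CH:6]=[N+:1]=[N-:8]>>CC(=O)N(C)C[CH2:5][CH:6]=[C:4]=O.[N:1]#[N:8]`. C6 bears one hydrogen and the nitrogen N1, and N1 is joined to the terminal nitrogen N8; N1 carries the formal positive charge and N8 the formal negative one. C5 is linked through a second methylene group to the amide nitrogen, which also bears a methyl group and an acetyl group.

The step drawn here, read from left to right, is a Wolff rearrangement.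

Which bonds change between the labelled atoms? Two bonds break, C5-C4 and C6-N1, and one forms, C5-C6.

What is new in the products? In `CC(=O)N(C)C[CH2:5][CH:6]=[C:4]=O`, C4-C6 rises to a double bond. C6 now bears C5, one hydrogen and that double bond, while C4 bears two double bonds, one to C6 and one to its oxygen. N1 and N8 leave as dinitrogen, `N#N`, a separate molecule with a triple bond between them.

The geometries come from B3LYP-D3(BJ)/def2-SVP; the barriers, electronic energies in the gas phase, count from the reactant at its lowest located minimum. This step's barrier reads 38.1 kcal/mol at M06-2X/def2-TZVP and 34.4 kcal/mol at ωB97M-V/def2-TZVP, a move by -3.7 kcal/mol. In its class the 110 steps computed alike have a median move of -4.0 kcal/mol; eight of ten moves range from -4.3 kcal/mol to -3.7 kcal/mol: this step lies at the upper edge of that span. A next step of this class computed alike: its barrier at M06-2X/def2-TZVP plus the class's median, give or take 0.3 kcal/mol, is what to expect at ωB97M-V/def2-TZVP: it held in eight of ten or more of these steps. With nothing added this step's barriers at M06-2X/def2-TZVP and at ωB97M-V/def2-TZVP lie 3.7 kcal/mol apart; adding the median gives 34.1 kcal/mol and leaves 0.3 kcal/mol: within the allowance. This step is one of the 110 steps counted.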